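`CC[n:5]1[n:4][c:3](-c2ccc(Br)cc2)[o:9][c:7]1=O`

Let us look at the board together. We have a five-membered ring with an ethyl group on N5 and a bromophenyl group on C3, and C7 carries a carbonyl oxygen outside the ring. O9 is the ring oxygen, bonded to both C3 and C7. We write the step out in full: `CC[n:5]1[n:4][c:3](-c2ccc(Br)cc2)[o:9][c:7]1=O>>CC[N-:5][N+:4]#[C:3]c1ccc(Br)cc1.O=[C:7]=[O:9]`. As drawn, from left to right, this step is a loss of carbon dioxide from a 1,3,4-oxadiazol-2(3H)-one to a nitrile imine. We see two bonds break, C3-O9 and N5-C7, and C7-O9 rises to a double bond in the departing carbon dioxide, while C3-N4 rises to a triple bond in the nitrile imine.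

How high should this climb be? The forecaster judged the two breaking sigma bonds to be strong. It reasoned that the ring would give up some delocalization on opening. It expected the nitrile imine to be a charge-separated species of high energy. The forecaster thought the bromophenyl group would stabilize the growing dipole, and the ethyl group would help its negative end. The forecaster concluded that these two effects would lower the barrier somewhat. The forecaster expected the gain in carbon dioxide to be offset by the lost delocalization and by the instability of the dipole. That should leave the step clearly uphill in electronic energy.

Energies are given in electronic energy at ωB97M-V/def2-TZVP//B3LYP-D3(BJ)/def2-SVP in the gas phase, unless something else is named, and a barrier is counted from the reactant at its lowest located minimum. For our saddle point the calculation gives a 60.9 kcal/mol barrier in electronic energy above the reactant at its lowest located minimum at ωB97M-V/def2-TZVP//B3LYP-D3(BJ)/def2-SVP in the gas phase. The blind forecast of 41.0 kcal/mol for the barrier in electronic energy above the reactant at its lowest located minimum at ωB97M-V/def2-TZVP//B3LYP-D3(BJ)/def2-SVP in the gas phase lies 19.9 kcal/mol under the calculated value.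

Now we walk through the kinds of energy at this one saddle point. The first stop on that walk is a 57.8 kcal/mol barrier in electronic energy with zero-point energy above the reactant at its lowest located minimum at ωB97M-V/def2-TZVP//B3LYP-D3(BJ)/def2-SVP in the gas phase. Next on the walk stands a 58.4 kcal/mol barrier in enthalpy above the reactant at its lowest located minimum at ωB97M-V/def2-TZVP//B3LYP-D3(BJ)/def2-SVP in the gas phase. The third stop is a 56.5 kcal/mol barrier in free energy (harmonic, 1 atm) above the reactant at its lowest located minimum at ωB97M-V/def2-TZVP//B3LYP-D3(BJ)/def2-SVP in the gas phase. Changing the standard state, we write a 56.5 kcal/mol barrier in free energy (harmonic, 1 M) above the reactant at its lowest located minimum at ωB97M-V/def2-TZVP//B3LYP-D3(BJ)/def2-SVP in the gas phase.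

In the treatment of low modes after Grimme, each vibration's entropy lies between that of a harmonic oscillator and that of a free rotor, the softer the vibration the closer to the rotor, while zero-point energy and enthalpy stay harmonic. That treatment brings us to a 57.1 kcal/mol barrier in free energy (low modes after Grimme, 1 atm) above the reactant at its lowest located minimum at ωB97M-V/def2-TZVP//B3LYP-D3(BJ)/def2-SVP in the gas phase. With the other standard state we arrive at a 57.1 kcal/mol barrier in free energy (low modes after Grimme, 1 M) above the reactant at its lowest located minimum at ωB97M-V/def2-TZVP//B3LYP-D3(BJ)/def2-SVP in the gas phase.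

Now we keep the structures as they are and change the method. With the saddle point and the minima on both sides kept as optimised at B3LYP-D3(BJ)/def2-SVP, the barrier in electronic energy above the reactant at its lowest located minimum in the gas phase comes to 54.9 kcal/mol at B3LYP-D3(BJ)/def2-SVP, 55.6 kcal/mol at B3LYP/6-31G(d), 62.3 kcal/mol at ωB97X-D/def2-SVP, 59.8 kcal/mol at ωB97X-D/def2-TZVP and 60.9 kcal/mol at ωB97M-V/def2-TZVP. Let us take the moves one at a time. Set against B3LYP-D3(BJ)/def2-SVP, B3LYP/6-31G(d)//B3LYP-D3(BJ)/def2-SVP moves the barrier, counted from the reactant at its lowest located minimum, by 0.7 kcal/mol, which counts as about the same, both in electronic energy in the gas phase. Next on the board, set against B3LYP-D3(BJ)/def2-SVP, ωB97X-D/def2-SVP//B3LYP-D3(BJ)/def2-SVP raises the barrier, counted from the reactant at its lowest located minimum, by 7.4 kcal/mol, both in electronic energy in the gas phase. Last on the board, set against B3LYP-D3(BJ)/def2-SVP, ωB97X-D/def2-TZVP//B3LYP-D3(BJ)/def2-SVP raises the barrier, counted from the reactant at its lowest located minimum, by 4.9 kcal/mol, both in electronic energy in the gas phase.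

Where does the step lead? The step carries a 48.9 kcal/mol reaction energy in electronic energy between the minima at the two ends of the path at ωB97M-V/def2-TZVP//B3LYP-D3(BJ)/def2-SVP in the gas phase. The calculation gives a 42.7 kcal/mol reaction energy in electronic energy between the minima at the two ends of the path at B3LYP-D3(BJ)/def2-SVP in the gas phase. We also write a 53.4 kcal/mol reaction energy in electronic energy between the separate, relaxed molecules of the two sides at ωB97M-V/def2-TZVP//B3LYP-D3(BJ)/def2-SVP in the gas phase. The blind forecast of 25.0 kcal/mol for the reaction energy in electronic energy between the separate, relaxed molecules of the two sides at ωB97M-V/def2-TZVP//B3LYP-D3(BJ)/def2-SVP in the gas phase lies 28.4 kcal/mol under the calculated value.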